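`CC[CH:6]=[N+:5]=[N-:3].c1coc([C:1]#[CH:8])n1>>CC[C@@H:6]1[N:5]=[N:3][C:1](c2ncco2)=[CH:8]1`

`COC(=O)[CH:6]=[N+:5]=[N-:3].c1coc([C:1]#[CH:8])n1>>COC(=O)[C@H:6]1[N:5]=[N:3][C:1](c2ncco2)=[CH:8]1`

The pair shown is made of two reactions of a single class: each time, from left to right as drawn, a 1,3-dipolar cycloaddition of a diazo compound to an alkyne.

The ethyl member carries an ethyl group on C6, and the methoxycarbonyl member carries a methoxycarbonyl group there; that is the single change between the two drawings. On the left-hand side of each reaction stand two separate molecules. One is the diazo compound, a chain of C6, N5 and N3 with a positive formal charge on N5 and a negative one on N3, and with a hydrogen and the varied group on C6. The other is the alkyne, with the triple bond C1-C8, an oxazole ring on C1 and a hydrogen on C8. On the right-hand side stands one molecule, with a new five-membered ring of C6, N5, N3, C1 and C8. For both members, C6-C8 forms and N3-C1 forms. C6-N5 drops to a single bond. C8-C1, triple on the left, is a double bond on the right. The formal charges on N5 and N3 are gone. No link between two atoms is lost altogether. On both sides the varied group sits directly on C6, an atom whose bonds change: at the end of the diazo chain on the left, in the ring between N5 and C8 on the right.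

Either member's reaction energy is a difference between the separate, relaxed molecules of the two sides: right-hand side less left-hand side; neither the level nor the medium changes: each number is a reaction energy at B3LYP-D3(BJ)/def2-SVP in the gas phase; which member has the lower, that is the more negative, reaction energy is said only for differences above 1.0 kcal/mol; the same structures, optimised at B3LYP-D3(BJ)/def2-SVP, are used for both kinds of energy, and the harmonic frequencies come from that level; zero-point correction means adding, for each molecule, the energy that its harmonic vibrations keep at absolute zero.

For the reaction energy in electronic energy the calculation returns -59.2 kcal/mol for the ethyl member and -47.4 kcal/mol for the methoxycarbonyl member: the ethyl member is lower in reaction energy by 11.8 kcal/mol.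

The ethyl member has a reaction energy of -54.4 kcal/mol in the zero-point-corrected energy, the methoxycarbonyl member one of -43.2 kcal/mol: a difference of 11.2 kcal/mol, and the ethyl member lies lower.

On paper, the methoxycarbonyl member's reaction forwards and the ethyl member's backwards add up to an exchange, whose energy is the methoxycarbonyl member's reaction energy less the ethyl member's.

As the kind of energy changes, the ethyl member's reaction energy shifts by +4.8 kcal/mol, the methoxycarbonyl member's by +4.2 kcal/mol; with its sign, the difference is +11.8 kcal/mol before and +11.2 kcal/mol after the change, 0.6 kcal/mol apart.

From 491 reactions of this class 566 pairs were formed and counted: this change of the kind of energy shifts a reaction energy by 4.8 kcal/mol and the difference within a pair by 0.2 kcal/mol, median sizes; in eight pairs out of ten the difference changes by at most 0.5 kcal/mol; a lower member can be named in electronic energy in 448 pairs: in the zero-point-corrected energy the same member is lower in 440, the other in none, and the call is too close in 8; this pair was itself counted for the class.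

Given a further pair from this class, the difference in electronic energy serves as the estimate in the zero-point-corrected energy, to within 0.5 kcal/mol eight times out of ten; of the 448 ranked pairs the ranking survives in 440; single reaction energies are shifted at least twice as much, 4.8 kcal/mol against 0.2 kcal/mol in the median; what is measured is the change of the kind of energy, not the error of the harmonic treatment.

In this pair the difference changes by 0.6 kcal/mol, outside the rule's 0.5 kcal/mol; in electronic energy as in the zero-point-corrected energy, the lower reaction energy belongs to the ethyl member.

How often such an estimate holds was counted on some computed cases of the class; for further cases it may hold less often.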